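The reactant end of the path holds the two partners, each as drawn. One partner is the six-membered ring `O=C[c:7]1nc[cH:1][n:6][n:2]1`, with three nitrogen atoms: N2 and N6 are neighbours, N2 is bonded to C7, N6 is bonded to C1, and C7 carries the aldehyde group. The other partner is the alkyne `CC(C)(c1ncco1)[C:4]#[CH:3]`, whose triple bond joins the terminal carbon C3 to C4, and C4 is bonded to a carbon that bears two methyl groups and a five-membered ring with one nitrogen and one oxygen atom.

The whole step is drawn as `O=C[c:7]1nc[cH:1][n:6][n:2]1.CC(C)(c1ncco1)[C:4]#[CH:3]>>CC(C)(c1ncco1)[c:4]1[cH:1]cn[c:7](C=O)[cH:3]1.[N:6]#[N:2]`. Reading the two sides against each other, two bonds form, C7-C3 and C1-C4, and two break, C7-N2 and N6-C1. N2 and N6 leave as dinitrogen, `N#N`. The remaining atoms of the old ring, C7 and C1 among them, close with C3 and C4 into a new six-membered ring with one nitrogen atom, `CC(C)([c:4]1[cH:1]cn[c:7](C=O)[cH:3]1)c1ncco1`, in which the aldehyde group stays on C7 and C3 lies between C7 and C4.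

The step drawn here, read from left to right, is a Diels-Alder reaction of a triazine or pyridazine with an alkyne in which dinitrogen leaves in the same kinetic step. From the saddle point the path followed at this level leads down to the aromatic ring and dinitrogen and passes the bicyclic adduct's geometry without stopping at a minimum.

What stays open concerns the energy and the timing of these four bond changes. For all that comes, the level is B3LYP-D3(BJ)/def2-SVP in the gas phase, the energies are given in electronic energy and a barrier is counted from the complex of the two partners, unless something else is named. The charges are IAO charges and the bond orders are of Wiberg's kind, in the IAO basis.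

The pairs to look at are C7 with C3 and C1 with C4, then the ring bonds C7-N2 and N6-C1. In the calculation, the point at 2% of the stretch of the path in which the bonds change has an electronic energy at B3LYP-D3(BJ)/def2-SVP in the gas phase of 18.6 kcal/mol above the complex of the two partners, with 2.48 Å for C7-C3 (bond order 0.09), 2.54 Å for C1-C4 (0.09), 1.35 Å for C7-N2 (1.35), 1.35 Å for N6-C1 (1.41).

Where on the path does the transition state lie? 19% of the stretch of the path in which the bonds change lies before the transition state. How high does it stand? The computed climb to the saddle point is a barrier of 26.1 kcal/mol in electronic energy above the complex of the two partners at B3LYP-D3(BJ)/def2-SVP in the gas phase, beside a barrier of 27.2 kcal/mol in electronic energy above the complex of the two partners at ωB97M-V/def2-TZVP//B3LYP-D3(BJ)/def2-SVP in the gas phase. How far have the bonds come at that saddle point? Judged by how far the bond changes have come at the transition state, 20% on average (under 40% early, over 60% late), the transition state is early; the per cent of the stretch says where it lies on the way, which is another measure.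

Do C7-C3 and C1-C4 change together or one after the other? Along the path C7-C3 and C1-C4 change together. C7-C3 and C1-C4 are about equally far along at the transition state. On the stretch itself, C7-C3 reaches half of its change at 32% of the stretch of the path in which the bonds change, and C1-C4 reaches half of its change at 33% of that stretch. How do the breaking bonds stand against the new ones? Along the path C7-C3 changes before C7-N2, and along the path C1-C4 changes before N6-C1. On the ring side, C7-N2 reaches half of its change at 60% of the stretch of the path in which the bonds change, and N6-C1 reaches half of its change at 65% of that stretch. The path runs in two stages through a single transition state, with no minimum between them.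

The atoms to read next are N2 and N6, each bonded to its ring carbon in the drawing of the reactant. Here, the point at 99% of the stretch of the path in which the bonds change has an electronic energy at B3LYP-D3(BJ)/def2-SVP in the gas phase of 65.1 kcal/mol below the complex of the two partners, with 1.42 Å for C7-C3 (bond order 1.30), 1.41 Å for C1-C4 (1.31), 2.35 Å for C7-N2 (0.07), 2.28 Å for N6-C1 (0.09). The path goes on beyond the point at 99% of that stretch: the energy there is still 35.7 kcal/mol above the minimum at the product end of the path. The calculation gives a reaction energy of -100.8 kcal/mol in electronic energy between the minima at the two ends of the path at B3LYP-D3(BJ)/def2-SVP in the gas phase.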